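Notes to self on this step, written so that I can rebuild it from the drawings alone.

Substituents first. In the diazo compound `CC(=O)[C:8](C)=[N+:7]=[N-:1]`, C8 is the carbon of the diazo unit, and it carries two groups: a methyl group and a carbonyl group with its own methyl group. C8 is double-bonded to N7, N7 carries the positive formal charge, and N1 at the far end carries the negative one. In the thiocarbonyl compound `C[C:4](C1CC1)=[S:3]`, C4 carries a methyl group and a cyclopropyl group, and S3 is double-bonded to it. Neither C8 nor C4 bears a hydrogen.

Written out with the product, the step is `CC(=O)[C:8](C)=[N+:7]=[N-:1].C[C:4](C1CC1)=[S:3]>>CC(=O)[C@@:8]1(C)[N:7]=[N:1][C@:4](C)(C2CC2)[S:3]1`. As drawn, from left to right, this step is a 1,3-dipolar cycloaddition of a diazo compound to a thiocarbonyl group.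

Reading across the arrow, two bonds form: C8-S3 and N1-C4. S3-C4 drops to a single bond, and C8-N7 drops to a single bond too. In the drawn product, C8, N7, N1, C4 and S3 are joined in a five-membered ring, with N7 and N1 next to each other and S3 between C8 and C4. The formal charges on N7 and N1 are gone there, and C8 and C4 are each bonded to four different groups. The carbonyl group and the cyclopropyl group are drawn alike on both sides of the arrow.

Two conventions for what comes next. By bond order is meant the Wiberg bond order in the IAO basis, by charge the IAO charge. Unless the sentence names something else, read every energy as electronic energy at B3LYP-D3(BJ)/def2-SVP in the gas phase and every barrier as measured from the complex of the two partners.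

Now the path, from the reactant end. Where on the path does the transition state lie? The transition state lies at 49% of the stretch of the path in which the bonds change. The pairs to watch there are C8 with S3 and N1 with C4. 49% into the stretch of the path in which the bonds change, the electronic energy at B3LYP-D3(BJ)/def2-SVP in the gas phase stands at 15.8 kcal/mol above the complex of the two partners; C8-S3 is 2.44 Å long (bond order 0.33), N1-C4 is 2.09 Å long (0.39). The climb up to this saddle point comes out as a 15.8 kcal/mol barrier at B3LYP-D3(BJ)/def2-SVP in the gas phase, in electronic energy, above the complex of the two partners. Beside it stands a 16.6 kcal/mol barrier at ωB97M-V/def2-TZVP//B3LYP-D3(BJ)/def2-SVP in the gas phase, in electronic energy, above the complex of the two partners.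

How far have the two forming bonds come at the transition state? The two forming bonds have made 38% of their change in bond order at the transition state, on average: by that measure (under 40% early, over 60% late) it is early; where it lies on the way, in per cent of the stretch, is another measure. Do N1-C4 and C8-S3 change together, or one after the other? Along the path N1-C4 and C8-S3 change together. Along the path the bonds change in one stage.

Next stop on the path: C8-S3 and N1-C4 again. 97% into the stretch of the path in which the bonds change, the electronic energy at B3LYP-D3(BJ)/def2-SVP in the gas phase stands at 4.2 kcal/mol below the complex of the two partners; C8-S3 is 2.00 Å long (bond order 0.84), N1-C4 is 1.54 Å long (0.92). The point at 97% of that stretch is not the path's end: its energy stands 4.3 kcal/mol above the minimum at the product end of the path. The whole step comes with a reaction energy of -8.5 kcal/mol at B3LYP-D3(BJ)/def2-SVP in the gas phase, in electronic energy, between the minima at the two ends of the path. B3LYP-D3(BJ)/def2-SVP puts this step's reaction energy too high: on the same geometries ωB97M-V/def2-TZVP gives -17.4 kcal/mol.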